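`C[CH:8](C)[N:9]=[CH2:6]`

Let us put the bonds on the board. C8-H8 breaks and N9-H8 forms; that is the whole list of bonds made and broken. H8 starts on C8, the carbon that carries the two methyl groups, and it ends on N9, the atom next door. We draw the starting imine as `C[CH:8](C)[N:9]=[CH2:6]` and the species we arrive at as `C[C-:8](C)[NH+:9]=[CH2:6]`. In the drawing of the product, N9 bears a formal positive charge and C8 a formal negative one, and C6 is still drawn doubly bonded to N9.

Now the shape of the crossing. H8 travels between two atoms that are bonded to each other, so at the saddle point C8, N9 and H8 make a three-membered ring. C6 stands outside that ring.

The saddle point and the minima on both sides of it are optimised at B3LYP-D3(BJ)/def2-SVP in the gas phase. The other levels we have are single points on those same structures. That leaves us with questions we can write down. How high is the barrier for this hydrogen shift? How much does that figure depend on the level named beside it? What happens when we keep the basis set and leave out the dispersion term, and what happens when we change both the functional and the basis set?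

Ahead of any energy on the board we fix our convention: what follows is electronic energy at B3LYP-D3(BJ)/def2-SVP in the gas phase wherever nothing else is named, with each barrier counted from the minimum at the reactant end of the path.

We take the shifts and then the barriers, beginning with the level that shares its basis set with that of the geometry. For this hydrogen shift, going from B3LYP-D3(BJ)/def2-SVP to B3LYP/def2-SVP//B3LYP-D3(BJ)/def2-SVP, in electronic energy in the gas phase, moves the barrier, counted from the minimum at the reactant end of the path, by 0.4 kcal/mol, which counts as about the same. Then we turn to the other level, and there going from B3LYP-D3(BJ)/def2-SVP to ωB97M-V/def2-TZVP//B3LYP-D3(BJ)/def2-SVP, in electronic energy in the gas phase, raises the barrier, counted from the minimum at the reactant end of the path, by 5.3 kcal/mol.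

Now we write the barriers themselves beside the arrow: with the saddle point and the minima on both sides kept as optimised at B3LYP-D3(BJ)/def2-SVP, the barrier in electronic energy above the minimum at the reactant end of the path in the gas phase comes to 62.9 kcal/mol at B3LYP-D3(BJ)/def2-SVP, 62.5 kcal/mol at B3LYP/def2-SVP and 68.2 kcal/mol at ωB97M-V/def2-TZVP.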